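Note to self: read the drawing first. The step as drawn is `c1coc([C:2]2=[CH:6][CH:1]=[CH:3][C@H:9]2[SiH3:4])n1>>c1coc([C@@:2]2([SiH3:4])[CH:9]=[CH:3][CH:1]=[CH:6]2)n1`. The ring has five carbons. On the left, C9 is the one saturated ring carbon and it holds the silyl group through Si4. Its ring neighbour C2 holds the oxazole ring, and C2 is also an end of the diene, whose double bonds are C2-C6 and C1-C3. On the right, C2 holds both the silyl group and the oxazole ring, while C9 has become part of the diene. So Si4-C2 forms and Si4-C9 breaks. C9-C3 rises to a double bond, and C6-C1 rises to a double bond. C2-C6 drops to a single bond, and C1-C3 drops to a single bond.

As drawn, from left to right, this step is a [1,5]-sigmatropic shift of a silyl group around a cyclopentadiene ring.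

The forecaster reasoned that a long and comparatively weak bond from silicon to carbon would make this move easy. It reasoned that both carbons could bridge the silicon in a three-center arrangement at the transition state. It also expected such a shift to be much easier than the corresponding hydrogen or alkyl migration. The forecaster judged that the oxazole group would not raise the barrier much. For the far end of the step, the forecaster reasoned that the oxazole group would lose its conjugation with the diene on reaching the quaternary C2. It expected that loss to leave the product less stable than the reactant.

Energies now. Unless something else is named, an energy here is an electronic energy at ωB97M-V/def2-TZVP on geometries from B3LYP-D3(BJ)/def2-SVP in the gas phase, and a barrier is counted from the reactant at its lowest located minimum. The calculation finds a barrier in electronic energy above the reactant at its lowest located minimum at ωB97M-V/def2-TZVP//B3LYP-D3(BJ)/def2-SVP in the gas phase that comes to 15.0 kcal/mol. The blind forecast of 16.0 kcal/mol for the barrier in electronic energy above the reactant at its lowest located minimum at ωB97M-V/def2-TZVP//B3LYP-D3(BJ)/def2-SVP in the gas phase came out 1.0 kcal/mol too high, which counts as a hit.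

Next question: where does the count start? A second zero is on hand, with a barrier in electronic energy above the minimum at the reactant end of the path at ωB97M-V/def2-TZVP//B3LYP-D3(BJ)/def2-SVP in the gas phase that comes to 15.0 kcal/mol.

Then the method, keeping one saddle point throughout. Across the levels, the barrier in electronic energy above the reactant at its lowest located minimum in the gas phase, always with the saddle point and the minima on both sides as optimised at B3LYP-D3(BJ)/def2-SVP, comes to 18.0 kcal/mol at B3LYP-D3(BJ)/def2-SVP, 18.1 kcal/mol at B3LYP-D3(BJ)/6-31G(d), 15.0 kcal/mol at M06-2X/6-311+G(d,p), 14.9 kcal/mol at PBE0-D3(BJ)/def2-TZVP and 15.0 kcal/mol at ωB97M-V/def2-TZVP. Now the same barriers as shifts, one at a time. Set against B3LYP-D3(BJ)/def2-SVP, B3LYP-D3(BJ)/6-31G(d)//B3LYP-D3(BJ)/def2-SVP moves the barrier, counted from the reactant at its lowest located minimum, by 0.2 kcal/mol, which counts as about the same, both in electronic energy in the gas phase. Next in the list, set against B3LYP-D3(BJ)/def2-SVP, M06-2X/6-311+G(d,p)//B3LYP-D3(BJ)/def2-SVP lowers the barrier, counted from the reactant at its lowest located minimum, by 3.0 kcal/mol, both in electronic energy in the gas phase. The remaining one is this: set against B3LYP-D3(BJ)/def2-SVP, PBE0-D3(BJ)/def2-TZVP//B3LYP-D3(BJ)/def2-SVP lowers the barrier, counted from the reactant at its lowest located minimum, by 3.1 kcal/mol, both in electronic energy in the gas phase.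

Solvent comes last, with two media and two models for each. Going from the gas phase to a conductor-like polarizable continuum model of acetonitrile at B3LYP-D3(BJ)/def2-SVP, in electronic energy, moves the barrier, counted from the reactant at its lowest located minimum, by 0.3 kcal/mol, which counts as about the same. With the second model, going from the gas phase to the SMD (solvation model based on density) continuum model of acetonitrile at B3LYP-D3(BJ)/def2-SVP, in electronic energy, moves the barrier, counted from the reactant at its lowest located minimum, by 0.5 kcal/mol, which counts as about the same. In the other medium, going from the gas phase to a conductor-like polarizable continuum model of toluene at B3LYP-D3(BJ)/def2-SVP, in electronic energy, moves the barrier, counted from the reactant at its lowest located minimum, by 0.2 kcal/mol, which counts as about the same. Its second model completes the set: going from the gas phase to the SMD (solvation model based on density) continuum model of toluene at B3LYP-D3(BJ)/def2-SVP, in electronic energy, moves the barrier, counted from the reactant at its lowest located minimum, by 0.4 kcal/mol, which counts as about the same.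

And where does the step lead? The path ends with a reaction energy in electronic energy between the minima at the two ends of the path at ωB97M-V/def2-TZVP//B3LYP-D3(BJ)/def2-SVP in the gas phase that comes to 6.4 kcal/mol. The geometry's own level has a reaction energy in electronic energy between the minima at the two ends of the path at B3LYP-D3(BJ)/def2-SVP in the gas phase that comes to 9.3 kcal/mol. The two sides also show a reaction energy in electronic energy between the separate, relaxed molecules of the two sides at ωB97M-V/def2-TZVP//B3LYP-D3(BJ)/def2-SVP in the gas phase that comes to 6.4 kcal/mol. The blind forecast of 4.0 kcal/mol for the reaction energy in electronic energy between the separate, relaxed molecules of the two sides at ωB97M-V/def2-TZVP//B3LYP-D3(BJ)/def2-SVP in the gas phase came out 2.4 kcal/mol too low.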